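`C[C:1](C)=[N:3][CH:4](C)[CH3:5]`

As drawn, C1 carries two methyl groups and a double bond to N3, while N3 holds a single bond to C4, and C4 carries the methyl group C5, another methyl group and a hydrogen. The reaction is `C[C:1](C)=[N:3][CH:4](C)[CH3:5]>>C[C:1](C)=[N+:3]([CH3:5])[CH-:4]C`. The group C5 moves from C4 to N3: the C5-N3 bond forms and the C4-C5 bond breaks. Both sides of the reaction show C1-N3 as a double bond and C4-N3 as a single bond. On the right-hand side N3 bears a formal positive charge and C4 a formal negative charge.

From these structures the forecaster reasoned that the charge-separated product should lie well above the reactant and that the transition state should therefore be late. The forecaster pictured a single migration through a three-centre arrangement with no intermediate. It expected C4-C5 to stretch before the C5-N3 contact became bonding. It argued that both bonds would still change around one transition state. The forecaster judged that an unassisted methyl migration and the cost of separating charge would both add to the barrier. It reasoned that C5 would have to bond to a nitrogen that was not electron deficient.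

In the calculation, what follows is electronic energy at B3LYP-D3(BJ)/def2-SVP in the gas phase wherever nothing else is named, with each barrier counted from the minimum at the reactant end of the path. By bond order is meant the Wiberg bond order in the IAO basis. The bonds to watch are C5-N3 and C4-C5. At 5% of the stretch of the path in which the bonds change the electronic energy at B3LYP-D3(BJ)/def2-SVP in the gas phase is 39.7 kcal/mol above the minimum at the reactant end of the path, with C5-N3 at 2.15 Å (bond order 0.04), C4-C5 at 1.78 Å (0.91).

Where does the transition state lie? The transition state lies at 61% of the stretch of the path in which the bonds change. The bonds to read there are again C5-N3 and C4-C5. At 61% of the stretch of the path in which the bonds change the electronic energy at B3LYP-D3(BJ)/def2-SVP in the gas phase is 92.2 kcal/mol above the minimum at the reactant end of the path, with C5-N3 at 1.82 Å (bond order 0.53), C4-C5 at 2.11 Å (0.41). The blind forecast that the transition state would be late does not hold: the two forming and breaking bonds have made 57% of their change in bond order at the transition state, on average: by that measure (under 40% early, over 60% late) it is central; where it lies on the way, in per cent of the stretch, is another measure.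

Over the saddle point the reaction faces a barrier in electronic energy above the minimum at the reactant end of the path at ωB97M-V/def2-TZVP//B3LYP-D3(BJ)/def2-SVP in the gas phase that comes to 98.2 kcal/mol. On the path itself it faces a barrier in electronic energy above the minimum at the reactant end of the path at B3LYP-D3(BJ)/def2-SVP in the gas phase that comes to 92.2 kcal/mol. The blind forecast of 66.0 kcal/mol for the barrier in electronic energy above the minimum at the reactant end of the path at B3LYP-D3(BJ)/def2-SVP in the gas phase was 26.2 kcal/mol too low.

As to the course of the bonds, the blind forecast that the path would run in one stage holds: along the path the bonds change in one stage. On their sequence, the forecast that C4-C5 would change before C5-N3 along the path stays open: the calculation does not settle it.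

Now C5-N3 and C4-C5 once more. At 99% of the stretch of the path in which the bonds change the electronic energy at B3LYP-D3(BJ)/def2-SVP in the gas phase is 72.1 kcal/mol above the minimum at the reactant end of the path, with C5-N3 at 1.55 Å (bond order 0.92), C4-C5 at 2.24 Å (0.05). At 99% of that stretch the path is not yet at its end: the energy there lies 30.8 kcal/mol above the minimum at the product end of the path. The step carries a reaction energy in electronic energy between the minima at the two ends of the path at B3LYP-D3(BJ)/def2-SVP in the gas phase that comes to 41.3 kcal/mol.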